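Student: When people quote the barrier of `CO[C:8]1=[N:4][C@H:1](c2ccncc2)[CH2:9]1>>CO[C:8](/[N:4]=[CH:1]/c1ccncc1)=[CH2:9]`, which number do they mean?

Tutor: Begin with the bonds. C9-C1 breaks. C9-C8 rises to a double bond, N4-C1 rises to a double bond, and C8-N4 drops to a single bond. The reactant holds a four-membered ring, and the product has lost that ring. The methoxy group stays on C8 and the pyridine ring stays on C1.

The step drawn here, read from left to right, is a four-electron ring opening of a 1-azetine.

So what has to be settled for this one saddle point? How high is the climb from the reactant? What becomes of that height as zero-point energy, enthalpy and free energy enter in turn? And where does the step end? A barrier can be quoted in several kinds of energy, and each of them is a correct statement about one and the same saddle point.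

For a start, what follows is electronic energy at ωB97M-V/def2-TZVP on geometries from B3LYP-D3(BJ)/def2-SVP in the gas phase wherever nothing else is named, with each barrier counted from the reactant at its lowest located minimum. The calculation gives the step a barrier in electronic energy above the reactant at its lowest located minimum at ωB97M-V/def2-TZVP//B3LYP-D3(BJ)/def2-SVP in the gas phase that comes to 35.3 kcal/mol.

Now add the vibrations, beginning with their zero-point energy. With that term the step shows a barrier in electronic energy with zero-point energy above the reactant at its lowest located minimum at ωB97M-V/def2-TZVP//B3LYP-D3(BJ)/def2-SVP in the gas phase that comes to 33.5 kcal/mol. Moving on to enthalpy, the saddle point carries a barrier in enthalpy above the reactant at its lowest located minimum at ωB97M-V/def2-TZVP//B3LYP-D3(BJ)/def2-SVP in the gas phase that comes to 33.5 kcal/mol.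

Free energy comes next, with every vibration treated as harmonic. In the calculation the step then has a barrier in free energy (harmonic, 1 atm) above the reactant at its lowest located minimum at ωB97M-V/def2-TZVP//B3LYP-D3(BJ)/def2-SVP in the gas phase that comes to 33.9 kcal/mol. Changing the standard state gives a barrier in free energy (harmonic, 1 M) above the reactant at its lowest located minimum at ωB97M-V/def2-TZVP//B3LYP-D3(BJ)/def2-SVP in the gas phase that comes to 33.9 kcal/mol.

There remains the handling of the soft vibrations. The treatment of low modes after Grimme places each vibration's entropy between that of a harmonic oscillator and that of a free rotor, closer to the rotor the softer the vibration, while zero-point energy and enthalpy stay harmonic. With that treatment the step comes out with a barrier in free energy (low modes after Grimme, 1 atm) above the reactant at its lowest located minimum at ωB97M-V/def2-TZVP//B3LYP-D3(BJ)/def2-SVP in the gas phase that comes to 33.6 kcal/mol. In the other standard state its counterpart is a barrier in free energy (low modes after Grimme, 1 M) above the reactant at its lowest located minimum at ωB97M-V/def2-TZVP//B3LYP-D3(BJ)/def2-SVP in the gas phase that comes to 33.6 kcal/mol.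

Now for the other end of the path, the open chain.

The step ends with a reaction energy in electronic energy between the minima at the two ends of the path at ωB97M-V/def2-TZVP//B3LYP-D3(BJ)/def2-SVP in the gas phase that comes to 6.4 kcal/mol.

The geometry method gives a reaction energy in electronic energy between the minima at the two ends of the path at B3LYP-D3(BJ)/def2-SVP in the gas phase that comes to -0.2 kcal/mol.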